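Here is our problem: `C[C:9]1(C)[O:3][C:4](=O)[C:8]1(C)C>>C[C:9](C)=[C:8](C)C.O=[C:4]=[O:3]`. How high is the barrier above the reactant, and how long are C8-C4 and C9-O3 at the transition state? We want the answer in the convention given next. The RGD1 data set gives the saddle point and the energies: electronic energies at B3LYP-D3/TZVP in the gas phase, each side as the set optimised it, each molecule on its own. Ours, on the set's geometries, are the bond orders (Wiberg, IAO basis) and the IAO charges, at B3LYP-D3(BJ)/def2-SVP. The set assigned the saddle point to this reaction with a trained classifier, and it reports no path followed from it at a DFT level.

We read the drawn structures to begin with. The reactant `C[C:9]1(C)[O:3][C:4](=O)[C:8]1(C)C` holds a ring of four atoms: C9, O3, C4 and C8. C9 and C8 each carry two methyl groups, and C4 carries the carbonyl oxygen. The products are the alkene `C[C:9](C)=[C:8](C)C` and `O=[C:4]=[O:3]`. To get two molecules out of one ring, C8-C4 breaks and C9-O3 breaks. C9-C8 rises to a double bond, and C4-O3 rises to a double bond as well. The reacting atoms are the four ring atoms themselves, and they form a ring of four atoms at the transition state.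

That leaves us the questions. How long are the two breaking bonds at the saddle point? The optimised structure has C8-C4 at 1.75 Å and C9-O3 at 2.23 Å at the transition state. Have both bonds changed to the same degree there? In bond orders, the bond order of C8-C4 at the transition state, 0.59, is larger than that of C9-O3, 0.15. Taken as shares of the change between reactant and product, C8-C4 has made 35% of its change in bond order at the transition state, whereas C9-O3 has made 82% of its change in bond order. Where do the two bonds stand as a pair? Here we note that on average the two breaking bonds stand at 58% of their change in bond order, and the saddle point is central.

Now the energies. What does it cost to reach this saddle point? The calculation gives a barrier of 31.1 kcal/mol above the reactant. What do the two products give back? For the whole step we have a reaction energy of -10.3 kcal/mol. And what of the way back, alkene plus the second product closing to the ring? That direction has a reverse barrier above the separate products that comes to 41.5 kcal/mol.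

In short: a barrier of 31.1 kcal/mol above the reactant at B3LYP-D3/TZVP; C8-C4 at 1.75 Å and C9-O3 at 2.23 Å at the transition state.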